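`[C:2]([N:6]1[CH2:5]CC[CH2:1]1)([C@H:3](C)[C@@H]1O[C@@H](CC1)C[C@H](n1cc(nn1)C#Cc1ccc(cc1)C(F)(F)F)C)=[O:4]`

Every bond stays in place on both sides of this step: the five-membered ring around N6, the oxygen ring on C3, the triazole and the arm ending in a trifluoromethyl phenyl group. You asked what moves, and here is the molecule. `[C:2]([N:6]1[CH2:5]CC[CH2:1]1)([C@H:3](C)[C@@H]1O[C@@H](CC1)C[C@H](n1cc(nn1)C#Cc1ccc(cc1)C(F)(F)F)C)=[O:4]` The moving part is C2-N6, which joins the carbonyl carbon to the ring nitrogen. What happens here is a rotation about the carbon-nitrogen bond of a tertiary amide. Keep your eye on C1 and C5, the ring carbons bonded to N6. Behind the geometries and energies stands a neural network potential, OrbMol v2.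

The forecaster had the kind of step, the drawing and a short note on the start, and no number. It reasoned that the lone pair on N6 donates into the carbonyl, that a quarter turn breaks this donation, and that the loss sets most of the barrier. A five-membered ring nitrogen donates well and stays nearly flat, which put this amide at the stiffer end of its class. Against that, branched C3 strains the planar start against C5, and twisting relieves part of this, so the forecaster trimmed its barrier a little. It judged the pull of the ring oxygen too small to count. C1 and C5 are both ring methylenes in one ring, so it placed the end almost level with the start. At the transition state it pictured the nitrogen pyramidalising and the bond becoming almost a single bond between an acyl carbon and an amine nitrogen.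

The zero is the first minimum, in gas-phase electronic energy, unless noted. The calculation finds a barrier of 16.4 kcal/mol in electronic energy. The barrier rests on one starting conformer. For the barrier in electronic energy the guess stood at 16.0 kcal/mol, 0.4 kcal/mol too low. The step also carries a barrier of 15.5 kcal/mol in free energy (298 K, one atmosphere, low modes after Grimme). The second minimum sits 1.7 kcal/mol above the first in electronic energy. The guess for the end minus the start in electronic energy, 0.2 kcal/mol, turned out 1.5 kcal/mol too low. In free energy at 298 K, end minus start is 1.5 kcal/mol. The second minimum faces a barrier of 14.7 kcal/mol in electronic energy for the way back.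

Now follow the atoms. C1 and C5 trade places: C1 is on the side of O4 at the start, C5 at the end. The dihedral angle O4-C2-N6-C1 reads 59° at the saddle point, against about -5° at the start and about 180° at the end. The dihedral angle O4-C2-N6-C5 goes from about -170° at the start to -56° at the saddle point and to about -5° at the end. At the transition state C1 and C5 straddle the carbonyl plane and lean toward O4. C2-N6 moves from 1.35 Å at the start to 1.44 Å in the transition state and to 1.35 Å at the end. On the axis at the transition state the forecaster gave 1.45 Å, which is 0.01 Å too long. At the start the sum of the three bond angles at N6 is 358°, at the saddle point about 325°, at the end 360°. C2-O4 is 1.23 Å at the start, 1.20 Å in the transition structure and 1.22 Å at the end. At the start C2-C3 is 1.53 Å, at the saddle point 1.51 Å, at the end 1.53 Å. One note on the method remains. OrbMol v2 was built to copy ωB97M-V/def2-TZVPD. And one note on the search closes the answer. Just one of the two paths over the top was calculated.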